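Read the step as drawn: `FC(F)(F)[C@@H]1C[C@@H:7]2[N:1]=[N:2][C@H:5]1[CH:9]=[N:3]2>>FC(F)(F)[C@@H]1C[CH:7]=[N:3][CH:9]=[CH:5]1.[N:2]#[N:1]`. C5 carries N2, C9 and the ring carbon that bears the trifluoromethyl group. C7 carries N1, N3 and a ring methylene carbon. A double bond joins N1 and N2, and another joins C9 and N3. C5-N2 and N1-C7 break, and N1 and N2 leave as dinitrogen. C7-N3 rises to a double bond, C5-C9 rises to a double bond, and N3-C9 drops to a single bond.

The step drawn here, read from left to right, is a retro-Diels-Alder loss of dinitrogen from the bicyclic adduct of an azine and an alkene.

What barrier would one expect from these structures? The forecaster reasoned that the azo unit was already a double bond, so a partial stretch of both carbon-nitrogen bonds should be enough. The forecaster argued that the bicyclic frame already held the atoms in the right geometry. Six electrons would move in a cyclic fashion. Some barrier should remain, since two bonds to carbon would have to loosen. The forecaster judged that two carbon-nitrogen single bonds were traded for the extra bond of a nitrogen triple bond. Conjugation in the ring product should add to the gain, so the reaction should end downhill.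

Before a number can mean anything, what exactly is being counted? Unless something else is named, an energy here is an electronic energy at ωB97M-V/def2-TZVP on geometries from B3LYP-D3(BJ)/def2-SVP in the gas phase, and a barrier is counted from the reactant at its lowest located minimum.

How high is the saddle point on that count? The calculation finds an 11.5 kcal/mol barrier in electronic energy above the reactant at its lowest located minimum at ωB97M-V/def2-TZVP//B3LYP-D3(BJ)/def2-SVP in the gas phase. The blind forecast of 19.0 kcal/mol for the barrier in electronic energy above the reactant at its lowest located minimum at ωB97M-V/def2-TZVP//B3LYP-D3(BJ)/def2-SVP in the gas phase was 7.5 kcal/mol too high.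

What happens to that figure once vibration enters? Zero-point energy is the vibrational energy that a molecule keeps even at absolute zero. With that term included, the calculation arrives at a 9.5 kcal/mol barrier in electronic energy with zero-point energy above the reactant at its lowest located minimum at ωB97M-V/def2-TZVP//B3LYP-D3(BJ)/def2-SVP in the gas phase. Enthalpy gives a 9.7 kcal/mol barrier in enthalpy above the reactant at its lowest located minimum at ωB97M-V/def2-TZVP//B3LYP-D3(BJ)/def2-SVP in the gas phase. Free energy brings a 9.2 kcal/mol barrier in free energy (harmonic, 1 atm) above the reactant at its lowest located minimum at ωB97M-V/def2-TZVP//B3LYP-D3(BJ)/def2-SVP in the gas phase.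

How much hangs on the treatment of low modes? Treating them apart yields a 9.3 kcal/mol barrier in free energy (low modes after Grimme, 1 atm) above the reactant at its lowest located minimum at ωB97M-V/def2-TZVP//B3LYP-D3(BJ)/def2-SVP in the gas phase.

And the standard state? The harmonic treatment answers with a 9.2 kcal/mol barrier in free energy (harmonic, 1 M) above the reactant at its lowest located minimum at ωB97M-V/def2-TZVP//B3LYP-D3(BJ)/def2-SVP in the gas phase. For the low-mode treatment the figure is a 9.3 kcal/mol barrier in free energy (low modes after Grimme, 1 M) above the reactant at its lowest located minimum at ωB97M-V/def2-TZVP//B3LYP-D3(BJ)/def2-SVP in the gas phase.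

One question remains: where does the count begin? The reactant is a single molecule, and the minimum at the reactant end of the path is a starting point of its own. For this start the calculation has an 11.5 kcal/mol barrier in electronic energy above the minimum at the reactant end of the path at ωB97M-V/def2-TZVP//B3LYP-D3(BJ)/def2-SVP in the gas phase.

Where does the step lead? The calculation reports a reaction energy of -36.0 kcal/mol in electronic energy between the separate, relaxed molecules of the two sides at ωB97M-V/def2-TZVP//B3LYP-D3(BJ)/def2-SVP in the gas phase. The blind forecast of -48.0 kcal/mol for the reaction energy in electronic energy between the separate, relaxed molecules of the two sides at ωB97M-V/def2-TZVP//B3LYP-D3(BJ)/def2-SVP in the gas phase was 12.0 kcal/mol too low. The path ends carry a reaction energy of -37.4 kcal/mol in electronic energy between the minima at the two ends of the path at ωB97M-V/def2-TZVP//B3LYP-D3(BJ)/def2-SVP in the gas phase. The same two minima also show a reaction energy of -35.1 kcal/mol in electronic energy between the minima at the two ends of the path at B3LYP-D3(BJ)/def2-SVP in the gas phase.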